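`Br[c:7]1[cH:4][cH:3]o[cH:8]1.CN(C)/[CH:2]=[CH:1]/C#N`

Let us put the bond changes on the board before anything else. C3-C2 forms and C8-C1 forms; those are the two new bonds. Within the furan, C3-C4 drops to a single bond, C7-C8 drops to a single bond, and C4-C7 rises to a double bond. In the alkene partner, C2-C1 drops to a single bond.

The molecules are the bromofuran `Br[c:7]1[cH:4][cH:3]o[cH:8]1` and the enamine nitrile `CN(C)/[CH:2]=[CH:1]/C#N`. C7 carries the bromine, C2 the dimethylamino group, C1 the cyano group. The ring oxygen links C3 and C8, so in the product `CN(C)[C@H:2]1[C@@H:3]2O[C@@H:8]([C:7](Br)=[CH:4]2)[C@@H:1]1C#N` it ends up as a bridge. At the saddle point the reacting atoms form a ring of six atoms, and the approach we have located is the exo one.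

How high does this saddle point lie, and where does the product lie against the starting molecules? We need a convention before we write an energy: barriers are counted from the separated molecules; unless something else is named they are given in electronic energy, in the gas phase, at B3LYP-D3(BJ)/def2-SVP. The optimised structures yield a barrier in electronic energy above the separated molecules at B3LYP-D3(BJ)/def2-SVP in the gas phase that comes to 25.8 kcal/mol. For the whole step we obtain a 2.3 kcal/mol reaction energy in electronic energy between the separate, relaxed molecules of the two sides at B3LYP-D3(BJ)/def2-SVP in the gas phase.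

Now the question we came for: what do the other levels say when the structures are kept? We begin with the same functional and basis set, leaving the correction term off. That single point returns a barrier in electronic energy above the separated molecules at B3LYP/def2-SVP//B3LYP-D3(BJ)/def2-SVP in the gas phase that comes to 37.1 kcal/mol. Against our starting value, going from B3LYP-D3(BJ)/def2-SVP to B3LYP/def2-SVP//B3LYP-D3(BJ)/def2-SVP, in electronic energy in the gas phase, raises the barrier, counted from the separated molecules, by 11.3 kcal/mol. The product side at this level comes with a 12.5 kcal/mol reaction energy in electronic energy between the separate, relaxed molecules of the two sides at B3LYP/def2-SVP//B3LYP-D3(BJ)/def2-SVP in the gas phase.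

Next we change the basis set, one after another. The calculation finds a barrier in electronic energy above the separated molecules at B3LYP-D3(BJ)/6-31G(d)//B3LYP-D3(BJ)/def2-SVP in the gas phase that comes to 24.3 kcal/mol, and going from B3LYP-D3(BJ)/def2-SVP to B3LYP-D3(BJ)/6-31G(d)//B3LYP-D3(BJ)/def2-SVP, in electronic energy in the gas phase, lowers the barrier, counted from the separated molecules, by 1.5 kcal/mol. Alongside it stands a -1.2 kcal/mol reaction energy in electronic energy between the separate, relaxed molecules of the two sides at B3LYP-D3(BJ)/6-31G(d)//B3LYP-D3(BJ)/def2-SVP in the gas phase. With the next basis set we have a barrier in electronic energy above the separated molecules at B3LYP-D3(BJ)/def2-TZVP//B3LYP-D3(BJ)/def2-SVP in the gas phase that comes to 29.6 kcal/mol, and going from B3LYP-D3(BJ)/def2-SVP to B3LYP-D3(BJ)/def2-TZVP//B3LYP-D3(BJ)/def2-SVP, in electronic energy in the gas phase, raises the barrier, counted from the separated molecules, by 3.8 kcal/mol. Its companion is a 5.8 kcal/mol reaction energy in electronic energy between the separate, relaxed molecules of the two sides at B3LYP-D3(BJ)/def2-TZVP//B3LYP-D3(BJ)/def2-SVP in the gas phase.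

What remains is the other functional. Here we write down a barrier in electronic energy above the separated molecules at PBE0-D3(BJ)/def2-SVP//B3LYP-D3(BJ)/def2-SVP in the gas phase that comes to 22.1 kcal/mol, and going from B3LYP-D3(BJ)/def2-SVP to PBE0-D3(BJ)/def2-SVP//B3LYP-D3(BJ)/def2-SVP, in electronic energy in the gas phase, lowers the barrier, counted from the separated molecules, by 3.6 kcal/mol. For the step as a whole we get a -5.9 kcal/mol reaction energy in electronic energy between the separate, relaxed molecules of the two sides at PBE0-D3(BJ)/def2-SVP//B3LYP-D3(BJ)/def2-SVP in the gas phase. Outside that comparison, ωB97M-V/def2-TZVP, which benchmarks usually find more accurate, gives this step a barrier of 28.5 kcal/mol and a reaction energy of -5.5 kcal/mol on the same geometries. In electronic energy the step is therefore downhill, not uphill.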